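Which groups sit on or next to the reacting atoms of `CS[C:7](=[S:6])[O:5][CH2:3][C@@H:1](C)C(C)C>>CS[C:7]([SH:6])=[O:5].CC(C)[C:1](C)=[CH2:3]`?

The step drawn here, read from left to right, is a Chugaev elimination.

What does the reactant carry at each of these atoms? The reactant `CS[C:7](=[S:6])[O:5][CH2:3][C@@H:1](C)C(C)C` is a xanthate. C7 is a thiocarbonyl carbon: it is double-bonded to S6, single-bonded to O5, and bears a methylthio group. O5 links C7 to C3, a methylene carbon. C3 is joined to C1, a tertiary carbon that bears a methyl group, an isopropyl group and H1. H1 is the one hydrogen on C1, and C1 is a stereocentre as drawn.

Which bonds change? H1-C1 breaks and H1-S6 forms. C3-O5 breaks in the same step, and this parts the carbon chain from the oxygen. Two bonds break and one forms. C1-C3 rises to a double bond, O5-C7 rises to a double bond, and C7-S6 drops to a single bond. The methyl and isopropyl groups on C1 and the methylthio group on C7 keep all their bonds.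

What shape do the reacting atoms take at the saddle point? They form a ring of six atoms: S6, C7, O5, C3, C1 and H1.

What comes out? One molecule gives two. In `CS[C:7](=[O:5])[SH:6]`, C7 is now a carbonyl carbon and S6 bears the former H1 as a thiol group. In `[CH2:3]=[C:1](C)C(C)C`, the new double bond joins C1, which bears the methyl and isopropyl groups, to C3, now a methylene end.

Gas phase, electronic energies, barriers from the reactant at its lowest located minimum; the geometries come from B3LYP-D3(BJ)/def2-SVP. 45.2 kcal/mol at M06-2X/def2-TZVP, 43.4 kcal/mol at ωB97M-V/def2-TZVP: this step's barrier moves by -1.8 kcal/mol between the two. In its class, 73 steps computed alike, the same change comes to -1.6 kcal/mol in the median and to between -2.0 kcal/mol and -1.1 kcal/mol in eight of ten: this step lies inside that span. A next step of this class computed alike: its barrier at M06-2X/def2-TZVP plus the class's median, give or take 0.5 kcal/mol, is what to expect at ωB97M-V/def2-TZVP: it held in eight of ten or more of these steps. This step's own sum, 43.6 kcal/mol, misses its barrier at ωB97M-V/def2-TZVP by 0.2 kcal/mol: within the allowance; with nothing added the two barriers lie 1.8 kcal/mol apart; this step is itself among the 73 steps counted.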